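The bonds that have to be broken in `COC(=O)[C:2]1=[C:3](C(OC)OC)[N:9](C)[C:4](=[O:10])[C:1]1=[O:8]>>COC(=O)[C:2](/[C:3](C(OC)OC)=[N:9]/C)=[C:1]=[O:8].[C-:4]#[O+:10]` are N9-C4 and C4-C1. As drawn, from left to right, this step is a loss of carbon monoxide from a pyrrole-2,3-dione to an imidoylketene. The reactant `COC(=O)[C:2]1=[C:3](C(OC)OC)[N:9](C)[C:4](=[O:10])[C:1]1=[O:8]` contains a five-membered ring of C1, C2, C3, N9 and C4. C4 is an amide carbonyl carbon, double-bonded to O10 and singly bonded to N9 and C1. C1 is a ketone carbonyl carbon, double-bonded to O8 and singly bonded to C2. C2 and C3 share the ring's carbon-carbon double bond. C2 bears a methyl ester group, C3 a dimethoxymethyl group and N9 a methyl group. Both bonds that break end at C4, and C4 with O10 makes up the carbon monoxide `[C-:4]#[O+:10]`, in which C4-O10 rises to a triple bond. The ring opens to the chain `C/[N:9]=[C:3](/[C:2](=[C:1]=[O:8])C(=O)OC)C(OC)OC`, in which N9, C3, C2, C1 and O8 are linked in a row. N9-C3 rises to a double bond. C2-C3 drops to a single bond. C1-C2 rises to a double bond, and C1 becomes the ketene carbon, double-bonded to both C2 and O8. The reactant and the imidoylketene are drawn with no formal charges, and carbon monoxide is drawn with a negative charge on C4 and a positive charge on O10.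

The barriers told here are electronic energies, all at B3LYP-D3(BJ)/def2-SVP; barriers are heights above the reactant at its lowest located minimum; the structures are the gas-phase ones throughout, and a solvent model is laid on them in single-point calculations. For this step the calculation gives a barrier of 48.8 kcal/mol in the gas phase and of 53.7 kcal/mol in a conductor-like polarizable continuum model of acetonitrile, and the shift is +4.9 kcal/mol. In the class as counted, 245 steps, this change of medium moves the barrier by +5.1 kcal/mol in the median; +4.0 kcal/mol to +6.0 kcal/mol covers eight of ten steps; this step is one of the counted; it lies within that span. Turning to a further step of this class, the barrier in the gas phase plus 5.1 kcal/mol serves as the estimate of the one in the conductor-like model of acetonitrile; that estimate has a margin of 1.1 kcal/mol, the farthest that the span runs from its median; the margin tells how well the one medium's barrier can stand in for the other's, nothing on the continuum model's accuracy. Carried out on this step, the rule gives 48.8 kcal/mol plus 5.1 kcal/mol, that is 53.9 kcal/mol, beside 53.7 kcal/mol computed in the conductor-like model of acetonitrile, a distance of 0.2 kcal/mol, inside the margin; with nothing added the gap would be 4.9 kcal/mol.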